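`C[c:7]1[n:2][n:11][cH:4][n:3][n:10]1.C[C:5](C)=[CH2:8]>>C[C@:7]12[N:2]=[N:11][C@H:4]([N:3]=[N:10]1)[C:5](C)(C)[CH2:8]2`

`C[c:7]1[n:2][n:11][cH:4][n:3][n:10]1.CS(=O)(=O)[C:5](C)=[CH2:8]>>CS(=O)(=O)[C@:5]1(C)[C@H:4]2[N:11]=[N:2][C@:7](C)([N:10]=[N:3]2)[CH2:8]1`

The pair shown is made of two reactions of a single class: each time, from left to right as drawn, a Diels-Alder reaction of an azine with an alkene or allene.

The single change between the two structures is on C5: in the methyl member C5 carries two methyl groups, and in the methylsulfonyl member one of these is replaced by a methylsulfonyl group, bonded through its sulfur atom. On the left-hand side of each reaction stand two molecules. One, common to the two members, is a six-membered azine ring of C7, N2, N11, C4, N3 and N10, with a methyl group on C7 and a hydrogen on C4. The other is an alkene with a double bond between C5 and its methylene end, C8. On the right-hand side stands one bicyclic molecule, in which C7 and C4 are linked by three bridges: N2-N11, N10-N3 and C8-C5. Two bonds form, C7-C8 and C4-C5, and in neither reaction does the drawing lose a connection between two atoms. C8-C5 drops to a single bond, as do C7-N2, C7-N10, N3-C4 and N11-C4, while N2-N11 and N10-N3 rise to double bonds. The changed group stands directly on C5, an atom whose bonds change, on each side: on the left on a carbon of the alkene double bond, on the right on a ring carbon bonded to C4 and C8.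

Neither the kind of energy nor the medium changes: each number is an electronic reaction energy in the gas phase; the same structures, those optimised at B3LYP-D3(BJ)/def2-SVP, are used at both levels; lower means further towards the negative; at 1.0 kcal/mol or less apart, two reaction energies are too close to call; both reaction energies are defined alike: the difference between the separate, relaxed molecules of the two sides, with the left-hand side subtracted.

Taken at B3LYP-D3(BJ)/def2-SVP, the reaction energy is -21.1 kcal/mol in the methyl member's case and -23.8 kcal/mol in the methylsulfonyl member's: the methylsulfonyl member is lower in reaction energy by 2.7 kcal/mol.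

For the reaction energy at B3LYP-D3(BJ)/def2-TZVP the calculation returns -15.6 kcal/mol for the methyl member and -15.9 kcal/mol for the methylsulfonyl member; the two differ by 0.3 kcal/mol: too close to call.

Subtracting the methyl member's reaction energy from the methylsulfonyl member's gives the energy of a formal exchange: the methylsulfonyl member's reaction forwards, the methyl member's backwards.

From B3LYP-D3(BJ)/def2-SVP to B3LYP-D3(BJ)/def2-TZVP, +5.5 kcal/mol is the shift of the methyl member's reaction energy and +7.9 kcal/mol that of the methylsulfonyl member's; the difference reads -2.7 kcal/mol at B3LYP-D3(BJ)/def2-SVP and -0.3 kcal/mol at B3LYP-D3(BJ)/def2-TZVP and so changes by 2.4 kcal/mol.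

For this class the count runs over 319 pairs, which draw on 277 reactions: a reaction energy shifts by 5.9 kcal/mol in the median, a difference by 0.6 kcal/mol (sizes only); eight in ten differences change by 1.2 kcal/mol at most; 233 pairs can be ranked at B3LYP-D3(BJ)/def2-SVP, and at B3LYP-D3(BJ)/def2-TZVP the ranking is unchanged in 206, reversed in none and lost, as too close, in 27; this pair was itself counted for the class.

Given a further pair from this class, no correction is applied: the difference at B3LYP-D3(BJ)/def2-SVP is taken over at B3LYP-D3(BJ)/def2-TZVP, and eight times out of ten that misses by 1.2 kcal/mol or less; of the 233 ranked pairs the ranking survives in 206; for a single reaction energy the median shift is 5.9 kcal/mol: at least twice a difference's 0.6 kcal/mol; what is measured is the change of level, not the error of either level.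

For this pair the rule is off by 2.4 kcal/mol, a miss outside the 1.2 kcal/mol that covers eight pairs in ten; at B3LYP-D3(BJ)/def2-SVP the lower reaction energy belongs to the methylsulfonyl member; at B3LYP-D3(BJ)/def2-TZVP the call is too close.

How often such an estimate holds was counted on some computed cases of the class; for further cases it may hold less often.

On the same geometries the more reliable ωB97M-V/def2-TZVP gives reaction energies of -24.7 kcal/mol for the methyl member and -24.4 kcal/mol for the methylsulfonyl member.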